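Question: for the ring-forming step `CC(=O)O[C:7]([CH:6]=[CH2:1])=[CH2:2].O=C[C:8](Cl)=[CH2:4]>>CC(=O)O[C:7]1=[CH:6][CH2:1][C@@:8](Cl)(C=O)[CH2:4][CH2:2]1`, how far does the computed barrier differ from one level of theory to another when the structures are kept?

Start with the groups on the reacting atoms. In `CC(=O)O[C:7]([CH:6]=[CH2:1])=[CH2:2]` the four carbons C1, C6, C7 and C2 make up a chain of two double bonds joined by the single bond C6-C7. C7 carries the acetoxy group through its oxygen; C1 and C2 are methylene ends, and C6 bears one hydrogen. In `O=C[C:8](Cl)=[CH2:4]` the double bond runs between C8 and C4. C8 holds both the chlorine atom and the aldehyde group, while C4 is a methylene end.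

The product `CC(=O)O[C:7]1=[CH:6][CH2:1][C@@:8](Cl)(C=O)[CH2:4][CH2:2]1` tells which ends meet. C1-C8 forms and C2-C4 forms, two new bonds in the same step. C6-C7 rises to a double bond. C1-C6 drops to a single bond, C7-C2 drops to a single bond, and C8-C4 drops to a single bond. C8 becomes a stereocentre bearing chlorine, the aldehyde group and two ring carbons. At the saddle point the reacting atoms form a ring of six atoms, in the endo arrangement, with the four-carbon chain s-cis. The saddle point and the minima on both sides were optimised at B3LYP-D3(BJ)/def2-SVP in the gas phase; every other level is a single point on those structures.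

What does each other level do to the barrier, and how high is the barrier at each? As a convention, barriers are counted from the separated molecules; unless something else is named they are given in electronic energy, in the gas phase, at B3LYP-D3(BJ)/def2-SVP.

The shifts come before the heights. To begin, going from B3LYP-D3(BJ)/def2-SVP to PBE0-D3(BJ)/def2-TZVP//B3LYP-D3(BJ)/def2-SVP, in electronic energy in the gas phase, raises the barrier, counted from the separated molecules, by 1.7 kcal/mol. As the next change of level, going from B3LYP-D3(BJ)/def2-SVP to M06-2X/6-311+G(d,p)//B3LYP-D3(BJ)/def2-SVP, in electronic energy in the gas phase, raises the barrier, counted from the separated molecules, by 5.0 kcal/mol. As the third change of level, going from B3LYP-D3(BJ)/def2-SVP to ωB97X-D/def2-SVP//B3LYP-D3(BJ)/def2-SVP, in electronic energy in the gas phase, raises the barrier, counted from the separated molecules, by 4.6 kcal/mol. As the fourth, going from B3LYP-D3(BJ)/def2-SVP to ωB97X-D/def2-TZVP//B3LYP-D3(BJ)/def2-SVP, in electronic energy in the gas phase, raises the barrier, counted from the separated molecules, by 8.3 kcal/mol.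

Now the heights themselves. The optimisation yields a barrier of 5.5 kcal/mol in electronic energy above the separated molecules at B3LYP-D3(BJ)/def2-SVP in the gas phase. In the same order as above, the single points give a barrier of 7.2 kcal/mol in electronic energy above the separated molecules at PBE0-D3(BJ)/def2-TZVP//B3LYP-D3(BJ)/def2-SVP in the gas phase. Next stands a barrier of 10.5 kcal/mol in electronic energy above the separated molecules at M06-2X/6-311+G(d,p)//B3LYP-D3(BJ)/def2-SVP in the gas phase. Then comes a barrier of 10.0 kcal/mol in electronic energy above the separated molecules at ωB97X-D/def2-SVP//B3LYP-D3(BJ)/def2-SVP in the gas phase. The list closes with a barrier of 13.8 kcal/mol in electronic energy above the separated molecules at ωB97X-D/def2-TZVP//B3LYP-D3(BJ)/def2-SVP in the gas phase.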